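I start where the forecaster started. The forecaster pictured a ring closing in a single transition state. I check the drawing first. The reaction is `C=CC[N+:1](=[CH2:7])[O-:9].C1CC1[CH:2]=[CH2:6]>>C=CC[N:1]1[CH2:7][C@@H:2](C2CC2)[CH2:6][O:9]1`. For names, partner A is `C=CC[N+:1](=[CH2:7])[O-:9]`, which bears N1, C7 and O9, and partner B is `[CH2:6]=[CH:2]C1CC1`, which bears C2 and C6. C7-C2 forms. O9-C6 forms. The reacting atoms make a ring of five atoms at the saddle point, and the path I follow is the exo one.

Now the forecaster's reasoning on the barrier. The forecaster reasoned that the bare methylene end of the dipole should keep it small and reactive. The forecaster thought the cyclopropyl group would act as a mild donor on the alkene. It reasoned that the carbon-carbon bond would have to form at the substituted alkene carbon. From this the forecaster expected a barrier in the middle of the range it thought typical for such additions to simple alkenes.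

Next, the lengths. The forecaster argued that the carbon end of the dipole should be the better partner for the alkene, so the carbon-carbon contact should be the tighter of the two. The oxygen end was expected to close at a longer distance.

Then the place of the saddle point. The forecaster judged that both new bonds would still be beyond their final lengths and that the reacting carbons would be only partly pyramidal. It concluded that the transition state would be central.

That is the forecast. I turn to the calculation and take geometry first. The optimised saddle point has a single imaginary frequency of 414i cm-1. I look at the carbon-carbon contact and find a C7-C2 distance of 2.16 Å at the transition state. On this distance, the forecast of 2.18 Å for C7-C2 is 0.02 Å longer than the calculated value and counts as a hit. The other contact comes next, with an O9-C6 distance of 2.12 Å. The forecast of 2.32 Å for O9-C6 is 0.20 Å longer than the calculated value.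

I need an energy now, and I fix the convention: unless something else is named, an energy here is an electronic energy at ωB97M-V/def2-TZVP on geometries from B3LYP-D3(BJ)/def2-SVP in the gas phase, and a barrier is counted from the separated molecules. I want the spread over methods before I commit to one value. Here with the saddle point and the minima on both sides kept as optimised at B3LYP-D3(BJ)/def2-SVP, the barrier in electronic energy above the separated molecules in the gas phase comes to 9.4 kcal/mol at B3LYP-D3(BJ)/def2-SVP, 14.0 kcal/mol at B3LYP-D3(BJ)/def2-TZVP, 13.1 kcal/mol at M06-2X/6-311+G(d,p), 11.6 kcal/mol at PBE0-D3(BJ)/def2-TZVP and 14.1 kcal/mol at ωB97M-V/def2-TZVP. The value I keep is a barrier in electronic energy above the separated molecules at ωB97M-V/def2-TZVP//B3LYP-D3(BJ)/def2-SVP in the gas phase that comes to 14.1 kcal/mol. Set against that number, the blind forecast of 15.5 kcal/mol for the barrier in electronic energy above the separated molecules at ωB97M-V/def2-TZVP//B3LYP-D3(BJ)/def2-SVP in the gas phase lies 1.4 kcal/mol over the calculated value and counts as a hit.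

What pays for the climb? In the calculation, the 15.6 kcal/mol of electronic energy to distort partner A, the 9.1 kcal/mol of electronic energy to distort partner B and the electronic interaction energy of -15.3 kcal/mol between them add up to the barrier of 9.4 kcal/mol in electronic energy above the separated molecules at B3LYP-D3(BJ)/def2-SVP in the gas phase.

One question is left: how far along the path does the saddle point sit? A word on definitions: the charges are IAO charges and the bond orders are of Wiberg's kind, in the IAO basis, at B3LYP-D3(BJ)/def2-SVP. Bond by bond, C7-C2 stands at 41% of its change in bond order at the transition state, and O9-C6 stands at 38% of its change in bond order. For the pair, on average the two forming bonds stand at 39% of their change in bond order. As to the position of the saddle point, the blind forecast that the transition state would be central does not hold: the transition state is early.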